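`o1[cH:5][cH:8][cH:6][cH:3]1.N#C/[CH:2]=[CH:4]/C(F)(F)F>>N#C[C@@H:2]1[C@@H:5]2O[C@@H:3]([CH:6]=[CH:8]2)[C@H:4]1C(F)(F)F`

`o1[cH:5][cH:8][cH:6][cH:3]1.N#C/[CH:2]=[CH:4]/Cl>>N#C[C@@H:2]1[C@@H:5]2O[C@@H:3]([CH:6]=[CH:8]2)[C@H:4]1Cl`

Read from left to right, both reactions drawn here are of one class: each is a Diels-Alder reaction.

The single change between the two structures is the group on C4: the trifluoromethyl member carries a trifluoromethyl group there, the chloro member a chlorine atom. Everything else is shared. The diene in both is furan, a five-membered ring of one oxygen and four carbons, with C5 and C3 bonded to the oxygen and C8 and C6 between them. The dienophile in both is an alkene whose two carbons are C2 and C4, and C2 bears a cyano group. Two new bonds form, C5-C2 and C3-C4, and no bond breaks. C2-C4 drops to a single bond, C5-C8 and C6-C3 drop to single bonds, and C8-C6 rises to a double bond. The varied group stands directly on a reacting atom: C4 receives one of the new bonds, and C2, the cyano carbon's neighbour, receives the other. Each product is a bicyclic ether. A six-membered carbon ring runs through C5, C2, C4, C3, C6 and C8, the oxygen bridges C5 and C3, and the double bond C8-C6 remains.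

The numbers compared are electronic energies in the gas phase; no structure is optimised anew for either level: the geometries are those of B3LYP-D3(BJ)/def2-SVP; a barrier means, for both members, the height above the separated molecules; two barriers that lie 1.0 kcal/mol or less apart count as too close to call.

At B3LYP-D3(BJ)/def2-SVP the calculation gives 11.4 kcal/mol for the trifluoromethyl member and 17.4 kcal/mol for the chloro member; the trifluoromethyl member's is the lower by 6.0 kcal/mol.

At ωB97M-V/def2-TZVP the barrier is 14.7 kcal/mol for the trifluoromethyl member and 20.4 kcal/mol for the chloro member, a gap of 5.7 kcal/mol with the trifluoromethyl member as the lower.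

Set against B3LYP-D3(BJ)/def2-SVP, ωB97M-V/def2-TZVP moves the trifluoromethyl member's barrier by +3.3 kcal/mol and the chloro member's by +3.0 kcal/mol; with its sign, as the chloro member's barrier less the trifluoromethyl member's, the gap reads +6.0 kcal/mol and then +5.7 kcal/mol: a move of 0.3 kcal/mol.

Among 3,504 counted pairs that 3,747 reactions of the class form, the sizes of the moves have these medians: 6.8 kcal/mol for a barrier, 0.4 kcal/mol for a gap; for eight of ten gaps the move is 0.8 kcal/mol or less; the order that is called at B3LYP-D3(BJ)/def2-SVP, in 2,050 pairs, stands at ωB97M-V/def2-TZVP in 1,708, is turned round in 3 and is too close to call in 339; this pair is among those counted.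

With a further pair of the class in view, the estimate of the gap at ωB97M-V/def2-TZVP is the gap at B3LYP-D3(BJ)/def2-SVP, to within 0.8 kcal/mol in eight cases of ten; the barriers themselves move at least twice as far: 6.8 kcal/mol in the median against 0.4 kcal/mol; these numbers leave aside how near either level comes to the truth.

Here the gap moves by 0.3 kcal/mol, which is within the allowance of 0.8 kcal/mol; the order of the two holds, with the trifluoromethyl member the lower at B3LYP-D3(BJ)/def2-SVP as at ωB97M-V/def2-TZVP.

How often such an estimate holds was counted on some computed cases of the class; for further cases it may hold less often.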